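How high is the barrier for this rearrangement of an ammonium ylide, and what has to happen at its bonds?

Start with the bonds that have to be made and broken in `CN(C)[C:5](=O)[CH-:3][N+:9](C)(C)[CH2:1][CH:4]=[CH2:2]>>CN(C)[C:5](=O)[C@H:3]([CH2:2][CH:4]=[CH2:1])[N:9](C)C`: C2-C3 forms, and C1-N9 breaks. Now take the left side atom by atom. N9 bears the formal positive charge and four carbon substituents: two methyl groups, the allyl carbon C1, and C3. C3 bears the formal negative charge, one hydrogen and the carbonyl carbon C5 of the dimethylamide group. The two charged atoms are neighbours, and the bond between them stands on both sides of the reaction.

Next, walk along the allyl chain from N9. C1 is a methylene carbon, C4 is the inner carbon, and C2 is the methylene end, joined to C4 by the double bond. The new bond goes to that end carbon C2, and the old link to nitrogen is lost at the opposite end of the chain. The chain has to respond: C2-C4 drops to a single bond and C4-C1 rises to a double bond. The allyl group therefore arrives on C3 turned end for end, with C1 as the new methylene end.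

On the right side both formal charges are gone. N9 is a neutral amine nitrogen, and C3 is a stereocentre with four different groups: hydrogen, the dimethylamino group, the dimethylamide group and the allyl group. All of this belongs to one step, with one saddle point between two minima.

What does it cost to reach that saddle point? Each number in a solvent rests on single points at the gas-phase geometries, in electronic energy at B3LYP-D3(BJ)/def2-SVP, and is set against the gas phase; the barrier is counted from the minimum at the reactant end of the path; up to 0.5 kcal/mol counts as about the same. The calculation finds a barrier of 4.8 kcal/mol in the gas phase. Acetonitrile raises the barrier by 2.7 kcal/mol in the conductor-like model and raises it by 3.2 kcal/mol in SMD. The dimethylamide group stays on C3 on both sides of the reaction. Toluene raises the barrier by 1.5 kcal/mol in the conductor-like model and raises it by 1.5 kcal/mol in SMD. N9 keeps its two methyl groups on both sides as drawn. Acetonitrile leaves the barrier 1.2 kcal/mol above where toluene leaves it, both in the conductor-like model. By charge is meant the IAO charge. The labelled atoms are the allyl carbons C1, C4 and C2, the nitrogen N9, the ylide carbon C3 and the carbonyl carbon C5; at them C2-C3 forms, C1-N9 breaks, C2-C4 drops to a single bond and C4-C1 rises to a double bond. At the transition state the labelled atoms bear about as much charge, signs aside, as at the reactant end of the path. In every 100 steps computed alike whose labelled atoms bear about as much charge, signs aside, at the transition state, acetonitrile in the conductor-like model lowers the barrier in 51, raises it in 16 and leaves it about the same in 33: this step belongs to the 16 with the higher barrier; in SMD acetonitrile raises this step's barrier.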